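`CC[CH:4]=[O:1].C[CH:2]([C:9](N)=O)[CH3:8]`

The bonds to be made and broken, C9-C4, H8-O1, C2-C9 and C8-H8, are those of the labelled reaction `CC[CH:4]=[O:1].C[CH:2]([C:9](N)=O)[CH3:8]>>C[CH:2]=[CH2:8].CC[CH:4]([OH:1])[C:9](N)=O`. In this step, as in every member of its class, a carbon-carbon bond forms, a hydrogen-oxygen bond forms, a carbon-carbon bond breaks, a carbon-hydrogen bond breaks, a carbon-carbon single bond becomes a double bond and a carbon-oxygen double bond becomes a single bond; the members are steps that start from two molecules, all from a public data set and recomputed here. The sorting looks at the changing bonds and at which of them share an atom, at nothing beyond in the molecules; the members hold up to 10 non-hydrogen atoms. One partner is propanal, whose carbonyl carbon C4 carries an ethyl group and a hydrogen and is double-bonded to O1, an oxygen with no hydrogen of its own. The other is isobutyramide, a primary amide. Its amide carbon C9 carries the carbonyl oxygen and the amino nitrogen and is singly bonded to the methine carbon C2. C2 bears one hydrogen, an unlabelled methyl group and the methyl carbon C8, and H8 is one of the three hydrogens on C8. C8-H8 breaks, and H8 passes to O1, where the new bond H8-O1 forms. C2-C9 breaks, and C9 attaches to C4 through the new bond C9-C4. C4-O1 drops to a single bond, and C2-C8 rises to a double bond. At the saddle point the reacting atoms C4, O1, H8, C8, C2 and C9 form a ring of six atoms. One product is propene, its new double bond joining C2, which bears the methyl group and one hydrogen, to C8, now a methylene end. The other is an alpha-hydroxy amide: C4 now bears the ethyl group, one hydrogen, the hydroxyl oxygen O1 and the amide carbon C9. Electronic energies in the gas phase, barriers from the separated molecules; both levels on geometries from B3LYP-D3(BJ)/def2-SVP. This step's barrier reads 67.3 kcal/mol at B3LYP-D3(BJ)/def2-SVP and 78.3 kcal/mol at ωB97M-V/def2-TZVP, a move by +11.0 kcal/mol. Over 48 steps of the class, computed alike, that change has a median of +9.4 kcal/mol; its middle eight tenths run from +6.9 kcal/mol to +11.7 kcal/mol: this step lies inside that span. In eight of ten or more of these steps the class's median, added to the barrier at B3LYP-D3(BJ)/def2-SVP, gave the barrier at ωB97M-V/def2-TZVP to within 2.5 kcal/mol: on a next step of the class computed alike allow for that much. With nothing added this step's barriers at B3LYP-D3(BJ)/def2-SVP and at ωB97M-V/def2-TZVP lie 11.0 kcal/mol apart; once the median is added the distance is 1.6 kcal/mol (the sum: 76.7 kcal/mol): within the allowance. This step is itself among the 48 steps counted.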